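Exam question: for the step `CC(=O)[C:2]#[N+:7][N-:5]C.CC(=O)[C:6](C)=[CH2:1]>>CC(=O)[C:2]1=[N:7][N:5](C)[C@:6](C)(C(C)=O)[CH2:1]1`, trace the path from the reactant end to the product end, and state how high the barrier is, where the transition state lies and how the two new bonds are ordered along the way.

The ring in which the bonds change has five atoms: C2, N7, N5, C6 and C1. Three of them come from `C[N-:5][N+:7]#[C:2]C(C)=O`: C2, which carries an acetyl group; N7, which bears the formal positive charge; and N5, which bears the formal negative charge and a methyl group. The other two come from `[CH2:1]=[C:6](C)C(C)=O`: C6, which carries a methyl group and an acetyl group, and C1, the methylene end of the carbon-carbon double bond.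

Two bonds form, C2-C1 and N5-C6, and they close the ring. C1-C6 drops to a single bond. C2-N7 is drawn triple on the left of the arrow and double on the right. The drawn product `CC(=O)[C:2]1=[N:7][N:5](C)[C@:6](C)(C(C)=O)[CH2:1]1` is free of formal charges. In it, C6 is a ring carbon joined to N5, C1, the methyl group and the acetyl group, and C2 is joined to N7, C1 and its acetyl group.

As drawn, from left to right, this step is a 1,3-dipolar cycloaddition of a nitrile imine to an alkene.

In what comes, energies are given in electronic energy at B3LYP-D3(BJ)/def2-SVP in the gas phase and a barrier is counted from the complex of the two partners, unless something else is named. Throughout, the bond orders are of Wiberg's kind, in the IAO basis.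

The atoms to watch are C2 and C1, and N5 and C6. 2% into the stretch of the path in which the bonds change, the electronic energy at B3LYP-D3(BJ)/def2-SVP in the gas phase stands at 3.3 kcal/mol above the complex of the two partners; C2-C1 is 2.63 Å long (bond order 0.07), N5-C6 is 2.76 Å long (0.04).

Where does the transition state lie? The transition state lies at 22% of the stretch of the path in which the bonds change. In the calculation the step has a barrier of 4.9 kcal/mol at B3LYP-D3(BJ)/def2-SVP in the gas phase, in electronic energy, above the complex of the two partners. Beside it stands a barrier of 6.5 kcal/mol at ωB97M-V/def2-TZVP//B3LYP-D3(BJ)/def2-SVP in the gas phase, in electronic energy, above the complex of the two partners.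

How far have the two forming bonds come at the transition state? The two forming bonds have made 16% of their change in bond order at the transition state, on average: by that measure (under 40% early, over 60% late) it is early; where it lies on the way, in per cent of the stretch, is another measure.

Look again at C2-C1 and N5-C6. 51% into the stretch of the path in which the bonds change, the electronic energy at B3LYP-D3(BJ)/def2-SVP in the gas phase stands at 6.4 kcal/mol below the complex of the two partners; C2-C1 is 1.82 Å long (bond order 0.72), N5-C6 is 2.37 Å long (0.35).

At 51% of that stretch the path is not yet at its end: the energy there lies 51.8 kcal/mol above the minimum at the product end of the path. The calculation gives a reaction energy of -58.2 kcal/mol at B3LYP-D3(BJ)/def2-SVP in the gas phase, in electronic energy, between the minima at the two ends of the path.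

Do the two new bonds change together or one after the other? Along the path N5-C6 lags behind C2-C1. The path has a single stage.

Where does each forming bond reach half of its change? C2-C1 reaches half of its change at 39% of the stretch of the path in which the bonds change, and N5-C6 reaches half of its change at 63% of that stretch.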